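`[H]/[N:4]=[CH:6]\C.C/[CH:1]=[C:5](/C)N`

What is the barrier of this step in two kinds of calculation on one set of geometries, where does the step stand among its class, and what is to be allowed for on a next step of that class? Methyl groups sit on reacting atoms of both molecules, and an amino group sits on C5, in the reaction `[H]/[N:4]=[CH:6]\C.C/[CH:1]=[C:5](/C)N>>C[C@H:6]1[NH:4][C@@:5](C)(N)[C@H:1]1C`. In this step a carbon-carbon bond forms, a carbon-nitrogen bond forms, a carbon-carbon double bond becomes a single bond and a carbon-nitrogen double bond becomes a single bond; the steps of its class, steps that start from two molecules, taken from a public data set and computed anew, all share this pattern of bonds between the same elements. In the steps of one class the same bonds change and the same ones share an atom; the members have at most 10 non-hydrogen atoms. The first reactant is an imine: N4 bears one hydrogen and is double-bonded to C6, and C6 bears one hydrogen and a methyl group. The second reactant is an enamine: C1 bears one hydrogen and a methyl group and is double-bonded to C5, and C5 bears a methyl group and the amino group. Two bonds form, C1-C6 and C5-N4, each joining an atom of the imine to an atom of the enamine. C5-C1 drops to a single bond, and C6-N4 drops to a single bond. At the saddle point the reacting atoms form a ring of four atoms. The product is an azetidine, and new in it is the ring through N4, C5, C1 and C6, with C5 now bearing two nitrogen atoms, N4 of the ring and the amino group. Geometries from B3LYP-D3(BJ)/def2-SVP; on them electronic energies in the gas phase, barriers from the separated molecules. This step's barrier is 51.7 kcal/mol at B3LYP/def2-SVP and 44.3 kcal/mol at B3LYP-D3(BJ)/def2-SVP: it moves by -7.4 kcal/mol. Eight of ten of the 85 steps of its class computed alike show a move between -8.4 kcal/mol and -5.9 kcal/mol, with a median of -7.2 kcal/mol: this step lies inside that span. For a next step of this class computed alike, add the class's median to its barrier at B3LYP/def2-SVP and allow 1.3 kcal/mol either way for the barrier at B3LYP-D3(BJ)/def2-SVP: it held in eight of ten or more of these steps. With nothing added this step's barriers at B3LYP/def2-SVP and at B3LYP-D3(BJ)/def2-SVP lie 7.4 kcal/mol apart; once the median is added the distance is 0.2 kcal/mol (the sum: 44.5 kcal/mol): within the allowance. This step belongs to the 85 steps counted.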